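`CC1[NH:7][C:1]1(O)[OH:3].C[CH:8]=[CH2:9]`

Let us start with what the drawing shows you. The first partner is a three-membered ring made of N7, C1 and a carbon that carries a methyl group. N7 carries one hydrogen. C1 carries two hydroxyl groups, and one of them is O3 with its hydrogen H3. The second partner is propene: C8 carries the methyl group, and C9 is the methylene end of the double bond. Here is the reaction as drawn: `CC1[NH:7][C:1]1(O)[OH:3].C[CH:8]=[CH2:9]>>CC([NH:7][CH:8](C)[CH3:9])[C:1](O)=[O:3]`.

Now compare the two sides atom by atom. What has become of the ring? It is gone on the right-hand side, and N7 stands between the old ring carbon with its methyl group and C8. Two bonds form, C8-N7 and C9-H3. Two bonds break, O3-H3 and N7-C1. C1-O3 rises to a double bond, so C1 is now the carbon of a carboxylic acid group. C8-C9 drops to a single bond, and C9 has become a methyl group. Now count the atoms involved: H3, C9, C8, N7, C1 and O3. At the transition state they form a ring of six atoms.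

What would you expect from the structures alone? The forecaster pictured N7 attacking C8, H3 migrating to C9 and O3 collapsing onto C1. It reasoned that the ring would be eager to open, so the N7-C1 cleavage should run well ahead of C9-H3. The forecaster judged the delivery of H3 to carbon to be the sluggish part. It expected a second phase behind the barrier in which the hydrogen would move, which would give two stages through one saddle point. The transition state should sit near the middle of the path. The forecaster reasoned that the barrier would come from breaking the double bond of propene and moving a hydrogen to carbon without strong activation.

Now let us go to the calculation, and first fix the terms. Barriers are counted from the complex of the two partners; unless something else is named they are given in electronic energy, in the gas phase, at B3LYP-D3(BJ)/def2-SVP. In the same way, by bond order is meant the Wiberg bond order in the IAO basis, by charge the IAO charge.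

Where do the four bonds stand on the climb? At 25% of the stretch of the path in which the bonds change the electronic energy at B3LYP-D3(BJ)/def2-SVP in the gas phase is 27.1 kcal/mol above the complex of the two partners, with C9-H3 at 1.67 Å (bond order 0.16), C8-N7 at 2.02 Å (0.28), O3-H3 at 1.01 Å (0.68), N7-C1 at 1.48 Å (0.87).

Next, look at the top of the pass. How high is it? The saddle point carries a barrier of 31.2 kcal/mol in electronic energy above the complex of the two partners at B3LYP-D3(BJ)/def2-SVP in the gas phase. Beside it stands a barrier of 37.0 kcal/mol in electronic energy above the complex of the two partners at ωB97M-V/def2-TZVP//B3LYP-D3(BJ)/def2-SVP in the gas phase. The blind forecast of 32.0 kcal/mol for the barrier in electronic energy above the complex of the two partners at B3LYP-D3(BJ)/def2-SVP in the gas phase came out 0.8 kcal/mol too high, which counts as a hit.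

Where on the path does this saddle point lie? The transition state lies at 34% of the stretch of the path in which the bonds change. The blind forecast that the transition state would be central does not hold: judged by how far the bond changes have come, the transition state is early. And how do the bonds compare at that point? At the transition state, N7-C1 is less advanced than C9-H3, and at the transition state, N7-C1 is less advanced than C8-N7.

Now for the question you have been waiting for: do the bonds change together, or one after another? Take the new bond to H3 and the ring bond, and compare them. C9-H3 is half changed at 37% of the stretch of the path in which the bonds change, and N7-C1 is half changed at 58% of that stretch. On the sequence of these two: the blind forecast that N7-C1 would change before C9-H3 along the path does not hold: along the path N7-C1 lags behind C9-H3. What about the remaining pair? C8-N7 is half changed at 35% of the stretch of the path in which the bonds change, and O3-H3 is half changed at 36% of that stretch. For this pair, along the path C8-N7 and O3-H3 change together. Along the path N7-C1 lags behind O3-H3.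

How many stages does the path run through? The blind forecast that the path would run in two stages does not hold: the path has a single stage.

Now go on past the saddle point. What is left of O3-H3 and of the ring bond N7-C1 further down? At 76% of the stretch of the path in which the bonds change the electronic energy at B3LYP-D3(BJ)/def2-SVP in the gas phase is 14.9 kcal/mol below the complex of the two partners, with C9-H3 at 1.09 Å (bond order 0.90), C8-N7 at 1.50 Å (0.97), O3-H3 at 1.78 Å (0.05), N7-C1 at 1.88 Å (0.28). The point at 76% of that stretch is not the path's end: its energy stands 32.1 kcal/mol above the minimum at the product end of the path. The calculation closes with a reaction energy in electronic energy between the minima at the two ends of the path at B3LYP-D3(BJ)/def2-SVP in the gas phase that comes to -47.0 kcal/mol.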